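`COC[n:8]1[n:4][c:1](-c2ccccc2)[o:3][c:6]1=O`

Notes to self, starting from the drawing: a phenyl group on C1, a methoxymethyl group on N8, and an exocyclic oxygen double-bonded to C6. The reaction as drawn: `COC[n:8]1[n:4][c:1](-c2ccccc2)[o:3][c:6]1=O>>COC[N-:8][N+:4]#[C:1]c1ccccc1.O=[C:6]=[O:3]`

The step drawn here, read from left to right, is a loss of carbon dioxide from a 1,3,4-oxadiazol-2(3H)-one to a nitrile imine.

The left side is a single molecule, and its central ring has five atoms. In ring order they are N8, N4, C1, O3 and C6, with C6 closing back onto N8. The two nitrogens are bonded to each other. N4 carries no substituent and links N8 to C1. C1 stands between N4 and O3 and is the carbon with the phenyl group. O3 is the one oxygen in the ring, bridging C1 and C6. C6 is the carbonyl carbon, bonded to N8 and O3 in the ring and to the exocyclic oxygen. N8 is attached to the methoxymethyl group through its methylene carbon.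

Two ring bonds break: C1-O3 and N8-C6. These two bonds share no atom. Cutting both divides the ring into two pieces: O3 and C6 with the exocyclic oxygen on one side, and the chain N8, N4, C1 on the other. C6-O3 rises to a double bond, which gives C6 two double bonds to oxygen in the carbon dioxide. The other product is open-chain, and its new feature is the triple bond C1-N4, with a formal positive charge on N4 and a formal negative charge on N8. C1 bears the phenyl group and N8 bears the methoxymethyl group, as in the reactant.

Both barriers count from the reactant at its lowest located minimum, at B3LYP-D3(BJ)/def2-SVP in the gas phase, with geometries and harmonic frequencies of that level; in this class one molecule passes through the saddle point. Added here is the change in zero-point energy, the energy that a molecule's vibrations keep even at absolute zero. This reaction's barrier: 52.2 kcal/mol in electronic energy, 49.4 kcal/mol with zero-point energy; the correction is -2.8 kcal/mol. Four in five of 83 counted reactions of the class show a correction from -3.6 kcal/mol to -3.0 kcal/mol, median -3.3 kcal/mol. Taking 3.3 kcal/mol off the electronic barrier of each of these reactions gave the one with zero-point energy to within 0.3 kcal/mol in at least four cases in five: the margin to keep. Here: 48.9 kcal/mol with the median correction, 49.4 kcal/mol by the calculation: 0.5 kcal/mol apart, outside the margin.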